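Which bonds have to be made and broken in `CCC[C:9]1=[CH:5][C:8](=O)[C@H:2]1OC>>CCC/[C:9]([CH:5]=[C:8]=O)=[CH:2]/OC`? As drawn, from left to right, this step is an electrocyclic ring opening of a cyclobutenone to a vinylketene. One bond breaks, C8-C2, and the drawing shows no new link between separate atoms. You start from a four-membered ring of C9, C5, C8 and C2, with a double bond between C9 and C5 and a carbonyl oxygen on C8. What sits on those atoms? C9 carries the propyl chain, C5 one hydrogen, and C2 one hydrogen and the methoxy group; C2 is a stereocentre. Now read the right-hand side, an open chain. C5-C9 drops to a single bond. C8-C5 rises to a double bond, and C8 stands between C5 and its oxygen with a double bond on either side. C9-C2 rises to a double bond. What becomes of the stereocentre at C2? It is gone: C2 is now an alkene carbon, and the drawing places the propyl chain and the methoxy group on opposite sides of that double bond. The zero of every barrier is the reactant at its lowest located minimum; no structure was relaxed in a solvent model: each such model acts on the gas-phase geometries as they are; the barriers told here are electronic energies, all at B3LYP-D3(BJ)/def2-SVP. This step has a barrier of 36.4 kcal/mol in the gas phase and one of 36.5 kcal/mol in a conductor-like polarizable continuum model of toluene: the change of medium shifts the barrier by +0.1 kcal/mol. Among the steps counted for the class, 919 in all, this change of medium moves the barrier by +0.8 kcal/mol in the median; +0.3 kcal/mol to +1.1 kcal/mol covers eight of ten steps; this step is one of the counted; it lies below that span. With a further step of the class in view, the class's rule gives that step's barrier in the conductor-like model of toluene as the one in the gas phase plus 0.8 kcal/mol; the margin that goes with the estimate is 0.5 kcal/mol, the farthest that the span runs from its median; such a margin leaves the continuum model's own error aside; the margin of this class is larger than half of its median shift (0.5 kcal/mol against 0.8 kcal/mol): in eight of ten counted steps the barrier shifts the same way, by +0.3 kcal/mol at one end and +1.1 kcal/mol at the other. Taking this step as the case, 36.4 kcal/mol plus 0.8 kcal/mol is 37.2 kcal/mol, beside 36.5 kcal/mol computed in the conductor-like model of toluene; the two lie 0.7 kcal/mol apart, outside the margin; without the 0.8 kcal/mol of the rule the gap is 0.1 kcal/mol, the smaller of the two: here the 0.8 kcal/mol takes the estimate further off.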